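`C[C:3](C)=[N+:6](C1CC1)[BH3-:5]`

Two bonds go on the board for us, H5-C3 and B5-H5, and we write the step out in full: `C[C:3](C)=[N+:6](C1CC1)[BH3-:5]>>C[CH:3](C)[N:6](C1CC1)[BH2:5]`. H5-C3 has to form and B5-H5 has to break. As drawn, from left to right, this step is a hydride shift from boron to carbon in the Lewis adduct of a borane and an imine. The step starts from the Lewis adduct of the borane and the imine, and the B-N bond stays; the saddle point and the path are computed here for that adduct alone, in the gas phase.

Let us read the drawing slowly, atom by atom. On the left, B5 has four neighbours: N6, H5 and two further hydrogens. It carries a formal minus charge, and N6 carries a formal plus charge. C3 has three neighbours on the left: N6 and the carbons of two methyl groups. On the right, the former H5 is bonded to C3, which now has four neighbours, and B5 has three: N6 and its two remaining hydrogens. Neither B5 nor N6 shows a formal charge on that side. C3-N6 is drawn double on the left and drops to a single bond on the right. N6 has the same three neighbours on both sides of the arrow: C3, B5 and a carbon of the ring. That ring has three members and is drawn alike on both sides. B5 and C3 are both bonded to N6, so H5 moves from one neighbour of N6 to the other.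

Now we agree on our conventions, so that everything we add to the drawing means the same to all of us. What follows is electronic energy at B3LYP-D3(BJ)/def2-SVP in the gas phase, with each barrier counted from the minimum at the reactant end of the path, wherever nothing else is named. The charges are IAO charges and the bond orders are of Wiberg's kind, in the IAO basis.

How high is the barrier for this move of H5? The calculation finds a barrier of 25.4 kcal/mol above the minimum at the reactant end of the path, in electronic energy at B3LYP-D3(BJ)/def2-SVP in the gas phase. Beside it stands a barrier of 23.8 kcal/mol above the minimum at the reactant end of the path, in electronic energy at ωB97M-V/def2-TZVP//B3LYP-D3(BJ)/def2-SVP in the gas phase. The path runs in one stage.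

Where does the transition state lie? The transition state comes at 17% of the stretch of the path in which the bonds change. How far have the forming and the breaking bond come at the transition state? The two forming and breaking bonds have made 15% of their change in bond order at the transition state, on average: by that measure (under 40% early, over 60% late) it is early; where it lies on the way, in per cent of the stretch, is another measure.

We put our eyes on H5 and its two neighbours, C3 and B5. 17% of the way along the stretch of the path in which the bonds change, the electronic energy at B3LYP-D3(BJ)/def2-SVP in the gas phase lies 25.4 kcal/mol above the minimum at the reactant end of the path; H5-C3 measures 1.90 Å (bond order 0.11), B5-H5 measures 1.26 Å (0.78).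

We stay with H5-C3 and B5-H5 and move on along the stretch. 99% of the way along that stretch, the energy lies at 5.5 kcal/mol; H5-C3 measures 1.12 Å (bond order 0.87), B5-H5 measures 1.99 Å (0.04). From the point at 99% of that stretch the energy has 29.6 kcal/mol yet to fall to the minimum at the product end of the path. The step has a reaction energy of -24.1 kcal/mol between the minima at the two ends of the path, in electronic energy at B3LYP-D3(BJ)/def2-SVP in the gas phase.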